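Let us begin with what the drawing gives us. In `[CH2:7]=[CH:2][CH2:1][O:6][c:12]1[cH:9][cH:11][c:3](-c2cccnc2)[cH:5][cH:13]1` the ether oxygen O6 sits on the ring carbon C12, and the allyl chain runs from O6 through C1 and C2 to the terminal carbon C7. C12 has two ring neighbours, C9 and C13, each carrying one hydrogen. Across the ring from C12, on C3, sits the pyridyl group. In `[CH2:1]=[CH:2][CH2:7][C@@H:9]1[CH:11]=[C:3](c2cccnc2)[CH:5]=[CH:13][C:12]1=[O:6]` the allyl chain hangs from C9 through C7, and C12 carries a carbonyl oxygen.

So we can mark the changes on the board. C9-C7 forms and O6-C1 breaks. C12-O6 and C1-C2 rise to double bonds, C2-C7, C9-C12 and C9-C11 drop to single bonds, and C11-C3 and C5-C13 rise to double bonds. O6, C1, C2, C7, C9 and C12 form the six-membered ring of the transition state, a chair, and C11-C3 and C5-C13 lie outside it.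

What would someone working from these drawings expect? The forecaster reasoned that the arene must give up its ring stabilisation to become a dienone. That cost should make this shift harder than a simple aliphatic allyl vinyl ether rearrangement. A strong carbonyl and a new carbon-carbon bond were expected to offset part of the cost. The pyridyl group was expected to add only a small stabilisation to the product. The carbonyl and the conjugated aryl-substituted diene should roughly pay for the lost stabilisation at the product end.

A word on the energies: the level is ωB97M-V/def2-TZVP//B3LYP-D3(BJ)/def2-SVP in the gas phase and the energies are given in electronic energy, unless something else is named; a barrier is counted from the reactant at its lowest located minimum. For the climb to the chair saddle point, the calculation gives a barrier of 40.8 kcal/mol in electronic energy above the reactant at its lowest located minimum at ωB97M-V/def2-TZVP//B3LYP-D3(BJ)/def2-SVP in the gas phase. The blind forecast of 32.0 kcal/mol for the barrier in electronic energy above the reactant at its lowest located minimum at ωB97M-V/def2-TZVP//B3LYP-D3(BJ)/def2-SVP in the gas phase came out 8.8 kcal/mol too low.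

Now the other end of the step. Between the two sides lies a 9.8 kcal/mol reaction energy in electronic energy between the separate, relaxed molecules of the two sides at ωB97M-V/def2-TZVP//B3LYP-D3(BJ)/def2-SVP in the gas phase. On the energy of the step as a whole, the blind forecast of -2.0 kcal/mol for the reaction energy in electronic energy between the separate, relaxed molecules of the two sides at ωB97M-V/def2-TZVP//B3LYP-D3(BJ)/def2-SVP in the gas phase came out 11.8 kcal/mol too low.

Where does the count of the barrier start? The minimum at the reactant end of the path is a starting point of its own, and from there we have a barrier of 40.2 kcal/mol in electronic energy above the minimum at the reactant end of the path at ωB97M-V/def2-TZVP//B3LYP-D3(BJ)/def2-SVP in the gas phase.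

Next comes the level of theory. Keeping the structures of the saddle point and of the minima on both sides as B3LYP-D3(BJ)/def2-SVP gave them, the barrier in electronic energy above the reactant at its lowest located minimum in the gas phase is 34.9 kcal/mol at B3LYP-D3(BJ)/def2-SVP, 40.6 kcal/mol at M06-2X/6-311+G(d,p), 42.4 kcal/mol at M06-2X/6-31G(d), 38.3 kcal/mol at PBE0-D3(BJ)/def2-SVP and 40.8 kcal/mol at ωB97M-V/def2-TZVP. We now go through the shifts one at a time, against the level that made the geometries. In electronic energy in the gas phase, the change from B3LYP-D3(BJ)/def2-SVP to PBE0-D3(BJ)/def2-SVP//B3LYP-D3(BJ)/def2-SVP raises the barrier, counted from the reactant at its lowest located minimum, by 3.4 kcal/mol. Next on the board, in electronic energy in the gas phase, the change from B3LYP-D3(BJ)/def2-SVP to M06-2X/6-311+G(d,p)//B3LYP-D3(BJ)/def2-SVP raises the barrier, counted from the reactant at its lowest located minimum, by 5.7 kcal/mol. Finally, in electronic energy in the gas phase, the change from B3LYP-D3(BJ)/def2-SVP to M06-2X/6-31G(d)//B3LYP-D3(BJ)/def2-SVP raises the barrier, counted from the reactant at its lowest located minimum, by 7.5 kcal/mol.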